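Start with what sits on the reacting atoms in `C[CH:7]=[N+:5]=[N-:8].COc1ccccc1C[C:1]#[CH:9]>>COc1ccccc1C[C:1]1=[CH:9][C@H:7](C)[N:5]=[N:8]1`. On the left, C7 carries a methyl group and a hydrogen and is bonded to N5, and N5 is bonded to the terminal N8. In the other reactant, C1 and C9 share a triple bond. C9 carries a hydrogen, while C1 carries a methylene group that leads to a benzene ring with a methoxy group in the ortho position. Which bonds must appear? C7-C9 forms and N8-C1 forms. The product holds a ring of five atoms. The step drawn here, read from left to right, is a 1,3-dipolar cycloaddition of a diazo compound to an alkyne.

What would you forecast from the drawing alone? The forecaster reasoned that the methyl group on C7 would ease the barrier a little. It reasoned that the group on C1 would give the triple bond essentially no activation. One would expect a moderate frontier orbital gap, since neither partner should be strongly electron-poor or electron-rich. The forecaster expected the step to release energy, since two pi bonds would be traded for two new sigma bonds. It reasoned that these new bonds would more than repay the lost delocalization of the dipole.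

So how high is the climb? You need a convention before any energy: the level is ωB97M-V/def2-TZVP//B3LYP-D3(BJ)/def2-SVP in the gas phase, the energies are given in electronic energy and a barrier is counted from the separated molecules, unless something else is named. For this saddle point the calculation gives a barrier that comes to 14.3 kcal/mol in electronic energy above the separated molecules at ωB97M-V/def2-TZVP//B3LYP-D3(BJ)/def2-SVP in the gas phase. The blind forecast of 14.0 kcal/mol for the barrier in electronic energy above the separated molecules at ωB97M-V/def2-TZVP//B3LYP-D3(BJ)/def2-SVP in the gas phase was 0.3 kcal/mol too low, which counts as a hit.

But where do you begin counting? Two partners can start apart, or from the complex that they form. That second starting point brings a barrier that comes to 20.1 kcal/mol in electronic energy above the complex of the two partners at ωB97M-V/def2-TZVP//B3LYP-D3(BJ)/def2-SVP in the gas phase. Counted from the complex of the two partners the barrier in electronic energy at B3LYP-D3(BJ)/def2-SVP in the gas phase is 7.2 kcal/mol higher than counted from the separated molecules. The depth of the complex is no sharp number here: in a double-zeta basis close partners borrow each other's basis functions, and that lowers both the complex and the transition state by a few kcal/mol against the separated molecules.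

Now keep the structures and change the method. Level after level on the same structures (the saddle point and the minima on both sides, from B3LYP-D3(BJ)/def2-SVP), the barrier in electronic energy above the separated molecules in the gas phase reads 11.1 kcal/mol at B3LYP-D3(BJ)/def2-SVP, 15.2 kcal/mol at B3LYP/6-31G(d), 13.0 kcal/mol at M06-2X/6-31G(d) and 14.3 kcal/mol at ωB97M-V/def2-TZVP. Set against the method of the geometry, from B3LYP-D3(BJ)/def2-SVP to B3LYP/6-31G(d)//B3LYP-D3(BJ)/def2-SVP the barrier, counted from the separated molecules, rises by 4.1 kcal/mol; both barriers are in electronic energy in the gas phase. Next comes the other pair: from B3LYP-D3(BJ)/def2-SVP to M06-2X/6-31G(d)//B3LYP-D3(BJ)/def2-SVP the barrier, counted from the separated molecules, rises by 1.9 kcal/mol; both barriers are in electronic energy in the gas phase.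

Where does the step lead? The two sides differ by a -61.4 kcal/mol reaction energy in electronic energy between the separate, relaxed molecules of the two sides at ωB97M-V/def2-TZVP//B3LYP-D3(BJ)/def2-SVP in the gas phase. The blind forecast of -46.0 kcal/mol for the reaction energy in electronic energy between the separate, relaxed molecules of the two sides at ωB97M-V/def2-TZVP//B3LYP-D3(BJ)/def2-SVP in the gas phase was 15.4 kcal/mol too high. The path itself spans a -55.6 kcal/mol reaction energy in electronic energy between the minima at the two ends of the path at ωB97M-V/def2-TZVP//B3LYP-D3(BJ)/def2-SVP in the gas phase. The geometry's method gives a -51.4 kcal/mol reaction energy in electronic energy between the minima at the two ends of the path at B3LYP-D3(BJ)/def2-SVP in the gas phase.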